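`O=[C:6]([N:2]=[N+:4]=[N-:1])[C:5]1(C2OCCO2)CCC1>>[N:1]#[N:4].O=[C:6]=[N:2][C:5]1(C2OCCO2)CCC1`

`CC(C)(C)[C:5]1([C:6](=O)[N:2]=[N+:4]=[N-:1])CCC1>>CC(C)(C)[C:5]1([N:2]=[C:6]=O)CCC1.[N:4]#[N:1]`

One class holds both reactions shown: taken from left to right as drawn, either one is a Curtius rearrangement.

The single change between the two structures is the group on C5: a 1,3-dioxolan-2-yl ring in the 1,3-dioxolan-2-yl member, a tert-butyl group in the tert-butyl member. In each member the left-hand side is one molecule, an acyl azide, in which C5 carries the carbonyl carbon C6 and C6 carries the azide chain N2, N4, N1. The right-hand side of each member is two molecules: dinitrogen, made of N1 and N4, and an isocyanate, in which C5 carries N2 and N2 is joined to C6. In both members, C5-N2 is the new bond of the right-hand side. C5-C6 breaks, and N2-N4 breaks. C6-N2 rises to a double bond, and N4-N1 rises to a triple bond. The changed group stands directly on C5, an atom whose bonds change, on both sides of each reaction. It is attached through the ring carbon between its two oxygen atoms in the 1,3-dioxolan-2-yl member and through its quaternary carbon in the tert-butyl member. That attachment atom lies two bonds from C6 on the left-hand side and two bonds from N2 on the right-hand side.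

The same structures, optimised at B3LYP-D3(BJ)/def2-SVP, are used for both kinds of energy, and the harmonic frequencies come from that level; either member's reaction energy is a difference between the separate, relaxed molecules of the two sides: right-hand side less left-hand side; the four reaction energies are computed at B3LYP-D3(BJ)/def2-SVP for the gas phase; lower means more negative or less positive, and a lower member is named only where the two differ by more than 1.0 kcal/mol; each free energy is that of ideal gases at 1 atm and 298.15 K; two product molecules have more free motion than the one reactant had, and only the free energy counts that gain of entropy. The 1,3-dioxolan-2-yl member has a reaction energy of -48.7 kcal/mol in electronic energy, the tert-butyl member one of -47.2 kcal/mol; the two differ by 1.5 kcal/mol, with the 1,3-dioxolan-2-yl member the lower. The 1,3-dioxolan-2-yl member's reaction energy in free energy amounts to -61.1 kcal/mol, the tert-butyl member's to -60.6 kcal/mol: too close to call, the difference being 0.5 kcal/mol. Subtracting the 1,3-dioxolan-2-yl member's reaction energy from the tert-butyl member's gives the energy of a formal exchange: the tert-butyl member's reaction forwards, the 1,3-dioxolan-2-yl member's backwards. From electronic energy to free energy, -12.4 kcal/mol is the shift of the 1,3-dioxolan-2-yl member's reaction energy and -13.4 kcal/mol that of the tert-butyl member's; with its sign, the difference is +1.5 kcal/mol before and +0.5 kcal/mol after the change, 1.0 kcal/mol apart. For 297 pairs from 203 reactions of the class, signs aside, the median is 12.7 kcal/mol for a reaction energy's shift and 0.4 kcal/mol for a difference's change, and 0.8 kcal/mol bounds the change in eight pairs out of ten; of 148 pairs with a lower member in electronic energy, that member is still the lower in free energy in 126, the other one in none, and the call is too close in 22; this pair is part of that count. If a further pair from the class is to be judged, take the difference in free energy to be its value in electronic energy: within 0.8 kcal/mol of that value eight times out of ten; the lower member stays the lower in 126 of 148 pairs that can be ranked; for a single reaction energy the median shift is 12.7 kcal/mol, two times the difference's 0.4 kcal/mol or more; the accuracy of the harmonic treatment is not what these counts test. This pair: a change of 1.0 kcal/mol in the difference, outside the 0.8 kcal/mol that covers eight pairs in ten; the ranking that can be given in electronic energy, with the 1,3-dioxolan-2-yl member lower, is too close to call in free energy.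

How often such an estimate holds was counted on some computed cases of the class; for further cases it may hold less often.

With the geometries unchanged, a better level, ωB97M-V/def2-TZVP, gives electronic reaction energies of -58.1 kcal/mol for the 1,3-dioxolan-2-yl member and -56.5 kcal/mol for the tert-butyl member.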